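Pair to keep apart, acetamido member and then methyl member: `N#CC[N:5]=[N+:8]=[N-:6].CC(=O)N[C:1](C)=[CH2:4]>>CC(=O)N[C@@:1]1(C)[N:5](CC#N)[N:8]=[N:6][CH2:4]1` and `N#CC[N:5]=[N+:8]=[N-:6].C[C:1](C)=[CH2:4]>>C[C:1]1(C)[N:5](CC#N)[N:8]=[N:6][CH2:4]1`. Taken from left to right as drawn, the one reaction is a 1,3-dipolar cycloaddition of an azide to an alkene and so is the other.

Same in both: the azide, with N5, N8 and N6 in a chain, N5 carrying the cyanomethyl group, N8 the formal plus charge and N6 the formal minus charge. That azide is one molecule on the left-hand side of each reaction. The other is an alkene with the double bond C1-C4, where C4 is a methylene end and C1 carries a methyl group. The right-hand side of each reaction is a single molecule, a ring of five atoms running C1, N5, N8, N6, C4, with no formal charges left. New on the right: two bonds form, N5-C1 and N6-C4. Nothing is lost outright as drawn, but C1-C4 drops to a single bond and N5-N8 drops to a single bond. Now the one change. In the acetamido member, C1 holds an acetamido group, bound through its nitrogen; in the methyl member, C1 holds a second methyl group in that place. On both sides of each reaction the group sits directly on C1, an atom whose bonds change: on the left on the alkene carbon, on the right on the ring carbon bonded to N5 and C4.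

The structures of reactants and products were optimised once, at B3LYP-D3(BJ)/def2-SVP, and their harmonic frequencies come from that level too; reaction energies are ranked with their signs, the more negative being the lower, and not ranked at 1.0 kcal/mol or less apart; one definition serves both members: right-hand side less left-hand side, taken between the separate, relaxed molecules of the two sides; what is compared throughout is the reaction energy at B3LYP-D3(BJ)/def2-SVP in the gas phase; in the zero-point-corrected energy each molecule's electronic energy is raised by the zero-point energy of its harmonic vibrations. In electronic energy the reaction energy of the acetamido member is -32.0 kcal/mol and that of the methyl member -30.1 kcal/mol: the acetamido member is lower in reaction energy by 1.9 kcal/mol. In the zero-point-corrected energy, -27.9 kcal/mol is computed as the reaction energy of the acetamido member, -25.8 kcal/mol as that of the methyl member, so that the acetamido member lies 2.1 kcal/mol lower. On paper, the methyl member's reaction forwards and the acetamido member's backwards add up to an exchange, whose energy is the methyl member's reaction energy less the acetamido member's. As the kind of energy changes, the acetamido member's reaction energy shifts by +4.1 kcal/mol, the methyl member's by +4.3 kcal/mol; with its sign, the difference is +1.9 kcal/mol before and +2.1 kcal/mol after the change, 0.2 kcal/mol apart. In this class, where 490 pairs of 505 reactions are counted, a reaction energy shifts by 4.1 kcal/mol in the median, a difference by 0.2 kcal/mol (sizes only); eight in ten differences change by 0.4 kcal/mol at most; for the 350 pairs that can be ranked in electronic energy, the ranking in the zero-point-corrected energy is the same in 336, reversed in none and too close to call in 14; this pair was itself counted. On a further pair from this class, carry the difference in electronic energy over unchanged; eight times out of ten the difference in the zero-point-corrected energy lies within 0.4 kcal/mol of that; in 336 of the 350 ranked pairs the lower member stays the same; the 0.2 kcal/mol of a difference compares with 4.1 kcal/mol for a reaction energy on its own: at least double; whether the harmonic treatment is right in itself, these counts do not say. This pair's own difference changes by 0.2 kcal/mol between the two settings, within the rule's 0.4 kcal/mol; the ranking is the same both times: the acetamido member lies lower in electronic energy and in the zero-point-corrected energy.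

How often such an estimate holds was counted on some computed cases of the class; for further cases it may hold less often.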